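`COC(=O)[N-:6]/[N+:1](C)=[N:8]/C.O=[N+]([O-])[CH:7]=[CH2:9]>>COC(=O)[N:6]1[N:1](C)[N:8](C)[CH2:9][C@@H:7]1[N+](=O)[O-]`

`C/[N:8]=[N+:1](\C)[N-:6]C.O=[N+]([O-])[CH:7]=[CH2:9]>>C[N:8]1[N:1](C)[N:6](C)[C@@H:7]([N+](=O)[O-])[CH2:9]1`

Taken from left to right as drawn, each of the two reactions is a 1,3-dipolar cycloaddition of an azimine to an alkene.

The methoxycarbonyl member carries a methoxycarbonyl group on N6 where the methyl member carries a methyl group, and that is the single change between the two structures. Two molecules stand on the left-hand side of each reaction. One is the azimine, a chain of three nitrogens, N8, N1 and N6, with a double bond between N8 and N1, a formal plus charge on N1 and a formal minus charge on N6; N8 and N1 each bear a methyl group. The other is an alkene with a double bond between C9 and C7: C7 bears a nitro group, and C9 is a methylene end. One molecule stands on the right-hand side of each reaction: a five-membered ring of N6, N1, N8, C9 and C7. The ring has two bonds that the left-hand side lacks, N8-C9 and N6-C7. N8-N1 drops to a single bond, and C9-C7 drops to a single bond. The formal charges on N1 and N6 are gone. The changed group sits directly on N6 on both sides, on an atom whose bonds change: on the left it is attached to the negatively charged end of the chain, on the right to a ring nitrogen.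

Right-hand side less left-hand side, taken between the separate, relaxed molecules of the two sides: that is either member's reaction energy; the four reaction energies are electronic energies, computed for the gas phase; structures are not part of the comparison: reactants and products are those optimised at B3LYP-D3(BJ)/def2-SVP for both levels; reaction energies are ranked with their signs, the more negative being the lower, and not ranked at 1.0 kcal/mol or less apart. At B3LYP-D3(BJ)/def2-SVP the methoxycarbonyl member shows a reaction energy of -49.8 kcal/mol, the methyl member one of -36.9 kcal/mol; the methoxycarbonyl member's reaction energy is the lower of the two, by 12.9 kcal/mol. At ωB97M-V/def2-TZVP, -51.6 kcal/mol is computed as the reaction energy of the methoxycarbonyl member, -39.2 kcal/mol as that of the methyl member, so that the methoxycarbonyl member lies 12.4 kcal/mol lower. The difference, the methyl member's reaction energy less the methoxycarbonyl member's, is itself a reaction energy: that of a formal exchange, the methyl member's reaction run forwards and the methoxycarbonyl member's run backwards. The step from B3LYP-D3(BJ)/def2-SVP to ωB97M-V/def2-TZVP changes the reaction energy of the methoxycarbonyl member by -1.8 kcal/mol and that of the methyl member by -2.3 kcal/mol; the difference between the two changes by 0.5 kcal/mol, from +12.9 kcal/mol to +12.4 kcal/mol. From 222 reactions of this class 300 pairs were formed and counted: one reaction energy shifts by 1.4 kcal/mol and a pair's difference by 0.8 kcal/mol (median sizes); in eight pairs out of ten the difference changes by 1.4 kcal/mol at most; ranking is possible at B3LYP-D3(BJ)/def2-SVP for 235 pairs: at ωB97M-V/def2-TZVP the ranking comes out the same in 214, opposite in none, too close to call in 21; this pair was itself counted for the class. In the case of one more pair from this class, estimate the difference at ωB97M-V/def2-TZVP by the one at B3LYP-D3(BJ)/def2-SVP; eight times out of ten the two lie within 1.4 kcal/mol; the lower member stays the lower in 214 of 235 pairs that can be ranked; a difference changes by 0.8 kcal/mol in the median, a reaction energy on its own shifts by 1.4 kcal/mol: more, though not twice as much; whether either level is right in itself, these counts do not say. This pair's own difference changes by 0.5 kcal/mol between the two settings, within the rule's 1.4 kcal/mol; and the methoxycarbonyl member keeps the lower reaction energy from B3LYP-D3(BJ)/def2-SVP to ωB97M-V/def2-TZVP.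

How often such an estimate holds was counted on some computed cases of the class; for further cases it may hold less often.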